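Let us start with what is drawn on the board. On one side we have `C/[N:7]=[N+:3](\C)[N-:4]c1ccccc1`, a chain of three nitrogens: N7 carries a methyl group, N3 carries a methyl group, and N4 carries the phenyl group. On the other side we have a terminal alkyne, `[CH:6]#[C:9]C(F)(F)F` in one member and `[CH:6]#[C:9]SC` in the other. C6 carries only a hydrogen, while C9 carries the group we vary. Two bonds form, N7-C9 and N4-C6. The varied group therefore sits directly on an atom that gains a bond.

What would we look for before any calculation? The forecaster reasoned that the three-nitrogen dipole would be electron-rich, with a high-lying occupied orbital. It reasoned that the trifluoromethyl group would pull the empty orbital of the alkyne down and would stabilise negative character developing on C9. The forecaster thought that the methylthio group would be ambivalent: its sulfur could stabilise an adjacent carbanion, but its lone pair should raise the orbitals of the alkyne. The forecaster expected the trifluoromethyl alkyne to have the lower barrier and guessed a size for the gap.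

The level is ωB97M-V/def2-TZVP//B3LYP-D3(BJ)/def2-SVP in the gas phase and the energies are given in electronic energy, unless something else is named; a barrier is counted from the separated molecules. As for the ordering of the two members, the blind forecast that the trifluoromethyl member would have the lower barrier holds: the barrier in electronic energy above the separated molecules at ωB97M-V/def2-TZVP//B3LYP-D3(BJ)/def2-SVP in the gas phase for the trifluoromethyl member, 10.4 kcal/mol, is lower than that for the methylthio member, 16.2 kcal/mol. On the size of the gap, the blind forecast of 2.5 kcal/mol for the gap by which the trifluoromethyl member would lie below the other, both barriers taken in electronic energy above the separated molecules at ωB97M-V/def2-TZVP//B3LYP-D3(BJ)/def2-SVP in the gas phase, came out 3.3 kcal/mol too small. In the calculation, the barrier in electronic energy above the separated molecules at ωB97M-V/def2-TZVP//B3LYP-D3(BJ)/def2-SVP in the gas phase of the methylthio member lies 5.8 kcal/mol above that of the trifluoromethyl member.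

Now we turn to the transition states, where the reacting atoms form a ring of five atoms. The bond to ask about is N7-C9, the one that ends on the carbon bearing the varied group. The optimised structures show N7-C9 at 2.10 Å at the transition state of the trifluoromethyl member and N7-C9 at 2.13 Å at the transition state of the methylthio member. Then we look across the alkyne to N4-C6 and at the progress of both bonds. The bond orders are of Wiberg's kind, in the IAO basis, at B3LYP-D3(BJ)/def2-SVP. The two members are about the same in the N4-C6 distance, the mean share of their change in bond order that the two forming bonds have made and the synchronicity, all at the transition state.

We can now read each member on its own. Within the trifluoromethyl member, N7-C9 at the transition state of the trifluoromethyl member, 2.10 Å, is shorter than N4-C6, 2.15 Å, and N7-C9 and N4-C6 are about equally far along at the transition state of the trifluoromethyl member. In the methylthio member, N7-C9 at the transition state of the methylthio member, 2.13 Å, and N4-C6, 2.14 Å, are about the same, and at the transition state of the methylthio member, N7-C9 and N4-C6 are about equally far along. Along the path, the transition state is early in both members.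

The step ends in the ring `CN1C(C(F)(F)F)=CN(c2ccccc2)N1C` or `CSC1=CN(c2ccccc2)N(C)N1C`. Here the reaction energy in electronic energy between the separate, relaxed molecules of the two sides at ωB97M-V/def2-TZVP//B3LYP-D3(BJ)/def2-SVP in the gas phase for the methylthio member, -59.7 kcal/mol, is higher than that for the trifluoromethyl member, -64.0 kcal/mol. Finally we look at the method that supplied the geometries, where the barrier in electronic energy above the separated molecules at B3LYP-D3(BJ)/def2-SVP in the gas phase for the methylthio member, 12.4 kcal/mol, is higher than that for the trifluoromethyl member, 6.7 kcal/mol.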